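What happens to the atoms along the path of the reaction `C[CH:4]=[O:6].C#[C:8]/[C:9](C)=[N:5]\[H]>>C[C:9]#[N:5].C#[C:8][CH:4](C)[OH:6]`, where on that path does the transition state lie, and how high is its barrier?

Two bonds have to be made, C8-C4 and H5-O6, and two have to be broken, C9-C8 and N5-H5. In addition, C4-O6 drops to a single bond and C9-N5 rises to a triple bond. The aldehyde `C[CH:4]=[O:6]` has C4 bonded to a methyl group and a hydrogen and double-bonded to O6. The other reactant, `C#[C:8]/[C:9](C)=[N:5]\[H]`, has C9 bonded to a methyl group, double-bonded to N5 and joined by a single bond to C8, the inner carbon of a terminal alkyne; N5 carries H5. On the product side stands `C[C:9]#[N:5]`, in which C9 keeps its methyl group and is triple-bonded to N5. Beside it stands `C#[C:8][CH:4](C)[OH:6]`, in which the alkyne carbon C8 is bonded to C4, C4 keeps its methyl group and its hydrogen, and O6 carries the former H5. So the alkyne unit moves from C9 to C4, and H5 moves from N5 to O6. Both units leave the same reactant and arrive at the aldehyde, and both moves belong to one reaction step. At the transition state the reacting atoms form a ring of six atoms: from C4 to C8, on to C9, N5 and H5, then to O6 and back to C4.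

Four things are open. Where on the path does the transition state lie? How high is it? How far has each of the four bonds that are made or broken come there? Do the bonds change together or one after the other?

As the convention for what comes, energies are given in electronic energy at B3LYP-D3(BJ)/def2-SVP in the gas phase, unless something else is named, and a barrier is counted from the complex of the two partners. For the state of each bond, bond orders are Wiberg bond orders in the IAO basis.

Start from the reactant end and move toward the product end. The things to look at are the gap between C8 and C4, the gap between H5 and O6, and the two bonds that have to go, C9-C8 and N5-H5. At 25% of the stretch of the path in which the bonds change the electronic energy at B3LYP-D3(BJ)/def2-SVP in the gas phase is 31.3 kcal/mol above the complex of the two partners, with C8-C4 at 2.02 Å (bond order 0.27), H5-O6 at 1.57 Å (0.12), C9-C8 at 1.51 Å (0.96), N5-H5 at 1.03 Å (0.78).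

Next comes the saddle point of the path, and with it the question of its place. The transition state comes at 45% of the stretch of the path in which the bonds change, and judged by how far the bond changes have come, the transition state is central. At this saddle point the same four bonds are the ones to read. At 45% of the stretch of the path in which the bonds change the electronic energy at B3LYP-D3(BJ)/def2-SVP in the gas phase is 43.5 kcal/mol above the complex of the two partners, with C8-C4 at 1.71 Å (bond order 0.69), H5-O6 at 1.21 Å (0.40), C9-C8 at 1.66 Å (0.73), N5-H5 at 1.22 Å (0.49).

How high does the path go? The saddle point carries a barrier of 43.5 kcal/mol in electronic energy above the complex of the two partners at B3LYP-D3(BJ)/def2-SVP in the gas phase. Beside it stands a barrier of 52.4 kcal/mol in electronic energy above the complex of the two partners at ωB97M-V/def2-TZVP//B3LYP-D3(BJ)/def2-SVP in the gas phase.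

Which of the changing bonds has come furthest there? At the transition state, C9-C8 is less advanced than C8-C4, and at the transition state, N5-H5 is less advanced than C8-C4. For the two bonds to the moving hydrogen, at the transition state, N5-H5 and H5-O6 are about equally far along.

Do the bonds change together or one after the other? Along the path the bonds change in one stage. For the two carbon-carbon bonds, along the path C9-C8 lags behind C8-C4. C8-C4 is half changed at 37% of the stretch of the path in which the bonds change, and C9-C8 is half changed at 56% of that stretch.

Beyond the saddle point, the thing to look at is what remains of C9-C8 and N5-H5, and how much of the two new bonds stands. At 75% of the stretch of the path in which the bonds change the electronic energy at B3LYP-D3(BJ)/def2-SVP in the gas phase is 26.6 kcal/mol above the complex of the two partners, with C8-C4 at 1.52 Å (bond order 0.97), H5-O6 at 0.99 Å (0.71), C9-C8 at 2.11 Å (0.20), N5-H5 at 1.59 Å (0.16). At 75% of that stretch the path is not yet at its end: the energy there lies 29.9 kcal/mol above the minimum at the product end of the path. The calculation gives a reaction energy in electronic energy between the minima at the two ends of the path at B3LYP-D3(BJ)/def2-SVP in the gas phase that comes to -3.3 kcal/mol.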